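Two bonds have to break in `COC(=O)[C:9]1=[C:5](C(=O)OC)[C@H:1]2CC[C@@H:7]1[C:4]2=[O:6]>>COC(=O)[C:9]1=[CH:7]CC[CH:1]=[C:5]1C(=O)OC.[C-:4]#[O+:6]`: C1-C4 and C7-C4, and none forms between atoms that were apart. The reactant is a ketone whose carbonyl carbon C4, double-bonded to O6, is joined to two ring carbons, C1 and C7. Each of those two carries one hydrogen. On one side, two methylene groups link C1 to C7. On the other side, C1 is bonded to C5 and C7 to C9, and C5 and C9 share a carbon-carbon double bond. A methyl ester group sits on C5 and another on C9, and neither of these two carbons bears a hydrogen. The ester-bearing carbons are the direct neighbours of C1 and C7 on this side. C4 departs with O6 as carbon monoxide, drawn with a triple bond, a formal minus charge on C4 and a formal plus charge on O6. In the ring, C1-C5 rises to a double bond, C9-C7 rises to a double bond, and C5-C9 drops to a single bond. C1 and C7 now each stand at one end of a new ring double bond, each with its hydrogen. The organic product is a diene built on one six-membered carbon ring.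

33 reactions that we have computed ourselves make up a card (the numbers of one class's reactions, counted together) of this reaction's class: each is, as drawn, a cheletropic loss of carbon monoxide from a cyclic ketone to a diene; these reactions all start from a 7-norbornenone with groups on both carbons of the double bond; in all they have 15 to 19 non-hydrogen atoms. Measured from the minimum at the reactant end of the path, every barrier here is an electronic energy at ωB97M-V/def2-TZVP//B3LYP-D3(BJ)/def2-SVP in the gas phase. On the card the middle eight tenths of the barriers run from 35.6 kcal/mol to 39.3 kcal/mol, around a median of 38.1 kcal/mol. As an estimate for a member left out, the median of the others has a mean absolute error of 1.2 kcal/mol; for 82% of the members it lies within two kcal/mol. Left out in its turn, this reaction is given 38.1 kcal/mol. Computed for this reaction itself, the barrier is 35.4 kcal/mol. This barrier lies under the lower end of the span in which eight of ten of the card's barriers lie. The estimate is 2.7 kcal/mol too high; this miss is larger than the card's mean error, 1.2 kcal/mol. Of the two breaking bonds the card counts, in each reaction, the shorter and the longer; at the saddle point, in eight of ten of the card's reactions the shorter breaking bond (C1-C4 here) measures between 1.96 Å and 2.10 Å; the card's estimate is 2.05 Å, the calculated length 2.10 Å; in eight of ten of the card's reactions the longer breaking bond (C7-C4 here) measures between 2.11 Å and 2.27 Å; the card's estimate is 2.16 Å, the calculated length 2.11 Å.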